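`C[C:7]([CH:6]=[CH2:3])=[CH2:5].O=C[C:1](Br)=[CH2:8]>>C[C:7]1=[CH:6][CH2:3][C@:1](Br)(C=O)[CH2:8][CH2:5]1`

`CC[C:7]([CH:6]=[CH2:3])=[CH2:5].O=C[C:1](Br)=[CH2:8]>>CC[C:7]1=[CH:6][CH2:3][C@:1](Br)(C=O)[CH2:8][CH2:5]1`

The two reactions drawn here belong to one class: read from left to right, each is a Diels-Alder reaction.

The dienophile is the same molecule in the methyl member and the ethyl member: a propenal whose alpha carbon C1 carries bromine and the formyl group, and whose terminal methylene carbon is C8. The diene in each member is a butadiene chain of four carbons, C3, C6, C7 and C5, in which C3 and C5 are the terminal methylene carbons and C6 and C7 the inner carbons. Two bonds form in both reactions, C3-C1 and C5-C8, and no bond breaks. C3-C6, C7-C5 and C1-C8 each drop to a single bond, and C6-C7 rises to a double bond. The one change lies on C7: the methyl member has a methyl group there, the ethyl member an ethyl group. C7 belongs to neither new bond; it is bonded directly to C5, an atom of C5-C8, and to C6. Each product is a cyclohexene with its ring of six carbons running C1, C3, C6, C7, C5, C8. In it C1 holds bromine and the formyl group, and C7 bears the group of its member.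

The energies at both levels rest on the geometries optimised at B3LYP-D3(BJ)/def2-SVP; the barriers are given in electronic energy, in the gas phase; both members' barriers are counted from the separated molecules; which barrier is the lower is said only for gaps over 1.0 kcal/mol. The methyl member comes to a barrier of 6.4 kcal/mol at B3LYP-D3(BJ)/def2-SVP, the ethyl member to one of 5.3 kcal/mol; the ethyl member's is the lower by 1.1 kcal/mol. At B3LYP-D3(BJ)/def2-TZVP, the methyl member has a barrier of 10.6 kcal/mol and the ethyl member one of 9.7 kcal/mol, a gap of 0.9 kcal/mol: too close to call. The barriers move by +4.2 kcal/mol for the methyl member and by +4.4 kcal/mol for the ethyl member between B3LYP-D3(BJ)/def2-SVP and B3LYP-D3(BJ)/def2-TZVP; the gap between the two, counted as the ethyl member's barrier less the methyl member's, changes from -1.1 kcal/mol to -0.9 kcal/mol, by 0.2 kcal/mol. With 3,505 pairs of 3,749 reactions of this class counted, barriers move by 4.1 kcal/mol in the median, gaps by 0.3 kcal/mol, each taken without its sign; in eight of ten pairs the gap moves by 0.7 kcal/mol at most; of the 2,051 pairs whose gap is called at B3LYP-D3(BJ)/def2-SVP, the order at B3LYP-D3(BJ)/def2-TZVP is the same in 1,809, the reverse in 2 and too close to call in 240; this pair is one of those counted. Where a further pair of the class comes in, the gap at B3LYP-D3(BJ)/def2-SVP stands for the gap at B3LYP-D3(BJ)/def2-TZVP, give or take 0.7 kcal/mol in eight cases of ten; the barriers themselves move at least twice as far: 4.1 kcal/mol in the median against 0.3 kcal/mol; what is counted is what the change of level does to a pair's gap, not the error of either level. Here the gap moves by 0.2 kcal/mol, which is within the allowance of 0.7 kcal/mol; the order of the two is called at B3LYP-D3(BJ)/def2-SVP and too close to call at B3LYP-D3(BJ)/def2-TZVP.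

How often such an estimate holds was counted on some computed cases of the class; for further cases it may hold less often.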